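The bonds to be made and broken can be read from the drawing: `C=C[N:6]=[N+:3]=[N-:5].COB(OC)[C:7]#[CH:1]>>C=C[n:6]1[n:3][n:5][c:7](B(OC)OC)[cH:1]1`. As drawn, from left to right, this step is a 1,3-dipolar cycloaddition of an azide to an alkyne. Two bonds have to be made, N6-C1 and N5-C7, and the drawing shows no bond breaking outright. One molecule is vinyl azide: a chain of three nitrogens, N6, N3 and N5, with the vinyl group on N6, a formal plus charge on the middle atom N3 and a formal minus charge on the end atom N5. The other molecule is an alkyne whose triple bond joins C1 and C7; C1 carries a hydrogen, and C7 carries a dimethoxyboryl group through a carbon-boron bond. N6-N3 and N3-N5 are drawn double in the azide, and C1-C7 is drawn triple in the alkyne; all three end up as bonds of the new ring. The product has a five-membered triazole ring with no formal charges: N6 bears the vinyl group and the new bond to C1, N5 the new bond to C7, C7 the boron group, and C1 its hydrogen. Gas phase, electronic energies, barriers from the complex of the two partners; the geometries come from B3LYP-D3(BJ)/def2-SVP. At B3LYP-D3(BJ)/def2-SVP this step's barrier is 18.3 kcal/mol, at ωB97M-V/def2-TZVP 22.8 kcal/mol: a move by +4.5 kcal/mol. Among the 34 steps of its class computed alike the median move is +3.9 kcal/mol; between +3.1 kcal/mol and +5.0 kcal/mol lie eight of ten: this step lies inside that span. What carries over to a next step computed alike is the barrier at B3LYP-D3(BJ)/def2-SVP plus the class's median, with an allowance of 1.1 kcal/mol, as an estimate of the barrier at ωB97M-V/def2-TZVP: of the steps counted, eight of ten or more bear that out. With nothing added this step's barriers at B3LYP-D3(BJ)/def2-SVP and at ωB97M-V/def2-TZVP lie 4.5 kcal/mol apart; once the median is added the distance is 0.6 kcal/mol (the sum: 22.2 kcal/mol): within the allowance. This step is itself among the 34 steps counted.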